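`FC(F)(F)[C:9]#[N+:2][S-:1].[CH2:3]=[CH2:4]`

When the group on C9 is changed, how high is the barrier for adding `[CH2:3]=[CH2:4]` across the C9-N2-S1 chain, and which other quantity changes along with it?

What do all four members share? Each reactant holds the same chain: C9 is triple-bonded to N2, and N2 is bonded to S1. As drawn, N2 carries a formal plus charge and S1 a formal minus charge. The partner in every case is `[CH2:3]=[CH2:4]`, with C3 and C4 at its two ends. The trifluoromethyl member can stand for all: `FC(F)(F)[C:9]#[N+:2][S-:1].[CH2:3]=[CH2:4]>>FC(F)(F)[C:9]1=[N:2][S:1][CH2:4][CH2:3]1`. Two bonds form, C9-C3 and S1-C4. C3-C4 drops to a single bond, and C9-N2 drops to a double bond. The product, here `FC(F)(F)C1=NSCC1`, holds a five-membered ring.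

What differs, then? The group on C9 alone: `FC(F)(F)[C:9]#[N+:2][S-:1]` carries trifluoromethyl, `[S-:1][N+:2]#[C:9]c1ccccc1` phenyl, `C[C:9]#[N+:2][S-:1]` methyl and `[CH:9]#[N+:2][S-:1]` hydrogen. That group sits directly on an atom that takes a new bond, and S1 lies two bonds from C9, through N2. In the product the group hangs on the new ring as a substituent. Three members attach a carbon atom to C9, and the hydrogen member attaches none. Among those three, trifluoromethyl and methyl attach through a carbon with four single bonds, and phenyl attaches through a ring carbon. Trifluoromethyl and methyl differ in the three atoms on that carbon, fluorine in one and hydrogen in the other.

How high is the climb in each case? Unless something else is named, an energy here is an electronic energy at ωB97M-V/def2-TZVP on geometries from B3LYP-D3(BJ)/def2-SVP in the gas phase, and a barrier is counted from the separated molecules. Set side by side, the four climbs stand, in rising order of the barrier in electronic energy above the separated molecules at ωB97M-V/def2-TZVP//B3LYP-D3(BJ)/def2-SVP in the gas phase: the trifluoromethyl member, 3.3 kcal/mol; the hydrogen member, 7.7 kcal/mol, and the phenyl member, 8.2 kcal/mol, and the methyl member, 8.5 kcal/mol, about the same. Between them lies a range of 5.2 kcal/mol between the lowest and the highest value of the barrier in electronic energy above the separated molecules at ωB97M-V/def2-TZVP//B3LYP-D3(BJ)/def2-SVP in the gas phase in the series.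

Which other quantity changes from member to member? Take the energy of the whole step, from the two reactants to the ring. For the closed ring the members stand, in rising order of the reaction energy in electronic energy between the separate, relaxed molecules of the two sides at ωB97M-V/def2-TZVP//B3LYP-D3(BJ)/def2-SVP in the gas phase: the trifluoromethyl member, -64.7 kcal/mol; the hydrogen member, -54.7 kcal/mol; the phenyl member, -52.9 kcal/mol; the methyl member, -51.6 kcal/mol.

How far have the two new bonds come at the saddle point? The bond orders are of Wiberg's kind, in the IAO basis, at B3LYP-D3(BJ)/def2-SVP. Across the series, the transition state is early in all four members. In detail, the two forming bonds have made 21% of their change in bond order on average at the transition state of the trifluoromethyl member, and the two forming bonds have made 25% of their change in bond order on average at the transition state of the hydrogen member. Likewise, the two forming bonds have made 27% of their change in bond order on average at the transition state of the phenyl member, and the two forming bonds have made 27% of their change in bond order on average at the transition state of the methyl member.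

What do the distances look like at that point? Start with the new bond at sulfur, which stands at the far end of the chain from the group: in rising order of the length of S1-C4 at the transition state: the phenyl member, 2.75 Å, and the methyl member, 2.77 Å, about the same; the hydrogen member, 2.83 Å; the trifluoromethyl member, 2.93 Å. The new bond at the substituted carbon has C9-C3 measuring 2.31 Å at the transition state of the trifluoromethyl member and C9-C3 measuring 2.28 Å at the transition state of the phenyl member. The remaining two members have C9-C3 measuring 2.27 Å at the transition state of the hydrogen member and C9-C3 measuring 2.25 Å at the transition state of the methyl member.

How evenly do the two new bonds change? The optimised saddle points give a synchronicity of 0.93 at the transition state of the trifluoromethyl member and a synchronicity of 0.93 at the transition state of the hydrogen member. The two remaining members give a synchronicity of 0.97 at the transition state of the phenyl member and a synchronicity of 0.98 at the transition state of the methyl member. For one member the calculation can say it bond by bond: C9-C3 and S1-C4 are about equally far along at the transition state of the methyl member.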